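Question: for the step `C=[C:6](N)[C:7](=[O:1])/[C:3](O)=[CH:2]\N>>C=[C:6](N)[C@H:2](N)[C:3](O)=[C:7]=[O:1]`, how far does the computed barrier depend on the level at which the energy is evaluated?

Answer. Read the reactant `C=[C:6](N)[C:7](=[O:1])/[C:3](O)=[CH:2]\N` as drawn. C7 is a carbonyl carbon, double-bonded to O1, and it sits between two alkene carbons. On one side is C6, which carries an amino group and a terminal methylene end. On the other side is C3, which carries a hydroxyl group and is double-bonded to C2; C2 bears one hydrogen and an amino group. In the product `C=[C:6](N)[C@H:2](N)[C:3](O)=[C:7]=[O:1]` the carbon C6 is attached to C2, and C7 keeps only C3 and O1 as neighbours. The amino-substituted vinyl group therefore moves from one carbon to another: C7-C6 breaks and C6-C2 forms. C3-C2 drops to a single bond, and C7-C3 rises to a double bond, which leaves C7 doubly bonded on both sides. At the saddle point C6, C7, C3 and C2 make up a four-membered ring of reacting atoms, and C7-O1 lies outside that ring.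

What does this migration cost, and what happens to that cost when the energies are evaluated again at the two other levels? The convention comes before any energy: the level is B3LYP-D3(BJ)/def2-SVP in the gas phase and the energies are given in electronic energy, unless something else is named; a barrier is counted from the minimum at the reactant end of the path. The saddle point and both minima were optimised at that level, and every other level is a single point on those structures.

The shifts are taken one level after another. For the first of the other levels, in electronic energy in the gas phase, the change from B3LYP-D3(BJ)/def2-SVP to M06-2X/def2-TZVP//B3LYP-D3(BJ)/def2-SVP moves the barrier, counted from the minimum at the reactant end of the path, by 0.4 kcal/mol, which counts as about the same. For the second, in electronic energy in the gas phase, the change from B3LYP-D3(BJ)/def2-SVP to ωB97M-V/def2-TZVP//B3LYP-D3(BJ)/def2-SVP lowers the barrier, counted from the minimum at the reactant end of the path, by 1.1 kcal/mol.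

Now the barriers themselves, in that same order of levels: with the saddle point and the minima on both sides kept as optimised at B3LYP-D3(BJ)/def2-SVP, the barrier in electronic energy above the minimum at the reactant end of the path in the gas phase comes to 70.9 kcal/mol at B3LYP-D3(BJ)/def2-SVP, 70.5 kcal/mol at M06-2X/def2-TZVP and 69.8 kcal/mol at ωB97M-V/def2-TZVP.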